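The problem as it is set: take the rearrangement `CC1(C)[CH:6]=[CH:2][C:3]1(C)[OH:7]>>CC1(C)[CH:6]([OH:7])[CH:2]=[C:3]1C`, in which a hydroxyl group changes its place on a cyclobutene ring. How high is the barrier, and how long are the two carbon-oxygen contacts, C6-O7 and C3-O7, at the transition state? On the convention of the answer: energies are given in electronic energy at B3LYP-D3/TZVP in the gas phase, unless something else is named, and a barrier is counted from the reactant as the data set optimised it on its own. The RGD1 data set reports no path followed from this saddle point at a DFT level; it assigned the saddle point to this reaction with a trained classifier; the energies, at B3LYP-D3/TZVP, are the set's own, and the bond orders and charges are ours, at B3LYP-D3(BJ)/def2-SVP on the set's geometries.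

Which bonds change? In the reactant `CC1(C)[CH:6]=[CH:2][C:3]1(C)[OH:7]` the oxygen O7 sits on C3, a ring carbon that also bears a methyl group, and the ring double bond lies between C2 and C6. In the product `C[C:3]1=[CH:2][CH:6]([OH:7])C1(C)C` O7 sits on C6. C3-O7 breaks and C6-O7 forms. C2-C6 drops to a single bond and C3-C2 rises to a double bond. No other molecule takes part, and the hydrogen on O7 stays where it is.

What kind of transition state follows from that? The reacting atoms C3, C2, C6 and O7 form a ring of four atoms, with the oxygen attached to both outer carbons of the three-carbon unit.

What would one expect from the structures alone? The forecaster pictured O7 bridging the two outer carbons in a single cyclic transition state. It reasoned that the small ring would keep the oxygen from overlapping well with those two carbons, so that the transition state should carry charge separation, like an allyl cation beside a hydroxide fragment. The forecaster thought that this should make the climb costly, and it reasoned that the stabilised cation would temper the cost. The forecaster argued that the methyl group on C3 and the neighbouring dimethyl carbon would support the positive charge. The forecaster assumed that the four-membered ring keeps C3 and C6 close to each other, so that both partial bonds to oxygen should be stretched only somewhat beyond a normal single bond. It guessed that the breaking bond would be the shorter of the two, since in the forecaster's mistaken view the tertiary carbon binds oxygen more tightly; in fact a tertiary C-O bond is usually slightly longer than a secondary one and ionises more easily.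

How high is the barrier? The calculation gives a barrier of 64.2 kcal/mol in electronic energy at B3LYP-D3/TZVP in the gas phase (above the reactant as the data set optimised it on its own). On the barrier: the blind forecast of 45.0 kcal/mol for the barrier in electronic energy at B3LYP-D3/TZVP in the gas phase (above the reactant as the data set optimised it on its own) came out 19.2 kcal/mol too low.

How do the two sides compare? The calculation gives a -3.1 kcal/mol reaction energy in electronic energy at B3LYP-D3/TZVP in the gas phase (between the molecules of the two sides, each as the data set optimised it on its own). For the back reaction it gives a reverse barrier of 67.3 kcal/mol in electronic energy at B3LYP-D3/TZVP in the gas phase (above the product as the data set optimised it on its own).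

How long are the two contacts to oxygen? At the saddle point the calculation places C6-O7 at 2.24 Å and C3-O7 at 2.24 Å at the transition state. On the forming bond: the forecast of 2.12 Å for C6-O7 came out 0.12 Å too short, which counts as a hit. On the breaking bond: the forecast of 2.05 Å for C3-O7 came out 0.19 Å too short.

How far has each bond changed, and where does the charge sit? On what these quantities mean: the bond orders are of Wiberg's kind, in the IAO basis and the charges are IAO charges, at B3LYP-D3(BJ)/def2-SVP on the data set's geometries. The oxygen is tied to both carbons, with a C6-O7 bond order of 0.34 at the transition state and a C3-O7 bond order of 0.33. The carbon skeleton shows a C2-C6 bond order of 1.45 and a C3-C2 bond order of 1.37. On the shares of change: C6-O7 has made 33% of its change in bond order, and C3-O7 has made 68% of its change in bond order. The calculation puts a charge of -0.80 e on O7, beside a charge of 0.21 e on C3 and a charge of 0.04 e on C6.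

The answer: a barrier of 64.2 kcal/mol in electronic energy at B3LYP-D3/TZVP in the gas phase (above the reactant as the data set optimised it on its own); C6-O7 at 2.24 Å and C3-O7 at 2.24 Å at the transition state.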